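`CC[C:5]#[N+:3][N-:6]C.C[C:4]#[C:2]Br`

The ring of five reacting atoms, C5, N3, N6, C2 and C4, belongs to the saddle point of this reaction: `CC[C:5]#[N+:3][N-:6]C.C[C:4]#[C:2]Br>>CC[c:5]1[n:3][n:6](C)[c:2](Br)[c:4]1C`. The step drawn here, read from left to right, is a 1,3-dipolar cycloaddition of a nitrile imine to an alkyne.

The nitrile imine `CC[C:5]#[N+:3][N-:6]C` reacts through a chain of three atoms, C5, N3 and N6, and carries a substituent at each end of that chain. C5 bears an ethyl group and is joined to N3 by a triple bond. N3 carries the formal positive charge and bears no substituent. N6 is joined to N3 by a single bond, carries the formal negative charge and bears a methyl group. The alkyne `C[C:4]#[C:2]Br` reacts through its two triply bonded carbon atoms: C4 bears a methyl group and C2 bears a bromine atom.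

Each end of the chain meets one carbon atom of the alkyne. The ethyl-bearing C5 meets the methyl-bearing C4, and the methyl-bearing N6 meets the bromine-bearing C2. Two bonds form, C5-C4 and N6-C2. C5-N3 and C4-C2, each drawn as a triple bond in its reactant, are bonds of the new ring in the product. The product `CC[c:5]1[n:3][n:6](C)[c:2](Br)[c:4]1C` has a five-membered ring closed by C5-C4 and N6-C2, and it has no formal charges. In that ring C5 bears the ethyl group, C4 a methyl group, C2 the bromine atom and N6 a methyl group, while N3 bears no substituent. The methyl group on N6 and the bromine atom on C2 stand on neighbouring ring atoms.

In this class two molecules meet at the saddle point; level, geometries and harmonic frequencies: B3LYP-D3(BJ)/def2-SVP, gas phase; both barriers count from the separated molecules. The energy that vibrations keep at absolute zero, the zero-point energy, differs between starting point and saddle point: that difference is added. The barrier goes from 5.7 kcal/mol in electronic energy to 6.6 kcal/mol with zero-point energy: by +0.9 kcal/mol. Four in five of 108 counted reactions of the class show a correction from +0.5 kcal/mol to +1.1 kcal/mol, median +0.8 kcal/mol. Among these reactions a correction of +0.8 kcal/mol brought the electronic barrier to the one with zero-point energy, within a margin of 0.3 kcal/mol, in at least four cases in five. This reaction's own sum, 6.5 kcal/mol, misses the computed 6.6 kcal/mol by 0.1 kcal/mol: inside the margin.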